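The forecaster thought of a proton transfer inside one molecule on seeing `C[C-:7]([N+:1]#[C:8][O-])[NH+:9]=[CH2:2]` beside `C/[C:7](=[N:1]/[CH:8]=O)[N:9]=[CH2:2]`. As drawn, the reactant carries formal positive charges on N9 and N1 and formal negative charges on C7 and on the oxygen attached to C8; the product carries none. H9 is bonded to N9 in the reactant and to C8 in the product. The bond C8-H9 forms and the bond N9-H9 breaks. The oxygen on C8 ends as the carbonyl oxygen of a formyl group, while, as drawn, C8-N1 drops from a triple to a single bond and C7-N1 rises from a single to a double bond.

The forecaster reasoned that quenching every formal charge should make the step strongly downhill. It reasoned that the N9-H9 bond of a cation would be acidic and, mistakenly, that C8 would be basic, so that the proton should be ready to move; C8 is in fact the electrophilic carbon of an isocyanate group, drawn here with separated charges. The forecaster judged that the main cost would be the bending of the unit at N1 needed to bring C8 within reach of H9. From a large driving force, with a cationic donor and what it took to be an anionic acceptor, the forecaster expected a barrier of limited height. The forecaster expected an early saddle point as well, with the N9-H9 bond only slightly stretched and with the new bond to C8 still long.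

The geometry comes up before any energy. In the optimised structures, the bond that gives up the hydrogen appears as N9-H9 measuring 1.02 Å at the reactant end of the path and as N9-H9 measuring 1.23 Å at the transition state. For this bond, the forecast of 1.22 Å for N9-H9 was 0.01 Å too short, which counts as a hit. At the other side of the moving hydrogen the saddle point has C8-H9 measuring 1.59 Å, to be set against C8-H9 measuring 1.12 Å at the product end of the path. The blind forecast of 1.45 Å for C8-H9 at the transition state was 0.14 Å too short, which counts as a hit.

How far has the electronic reorganisation come at that geometry? A convention is needed here: the bond orders are of Wiberg's kind, in the IAO basis and the charges are IAO charges, at B3LYP-D3(BJ)/def2-SVP. The computed saddle point shows a bond order of 0.54 for N9-H9 at the transition state and a bond order of 0.29 for C8-H9. Expressed as progress, N9-H9 has covered 38% of the way to its product bond order, and C8-H9 has covered 33% of the way to its product bond order. In the calculation at the transition state, N9-H9 and C8-H9 are about equally far along, with a synchronicity of 0.93 at the transition state. The backbone bonds have a bond order of 1.38 for C7-N1 at the transition state, a bond order of 1.39 for C8-N1 and a bond order of 1.49 for C2-N9. The migrating atom is described as H9 with a charge of 0.29 e at the reactant end of the path and as H9 with a charge of 0.13 e at the transition state. Over the pair of bonds to H9, the two forming and breaking bonds have made 35% of their change in bond order on average. On the position of the saddle point along the path, the blind forecast that the transition state would be early holds: the transition state is early. The calculation also finds that the path has a single stage.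

There remain the energies, and their convention is stated once: unless something else is named, an energy here is an electronic energy at M06-2X/def2-TZVP on geometries from B3LYP-D3(BJ)/def2-SVP in the gas phase, and a barrier is counted from the minimum at the reactant end of the path. The two minima are separated by a reaction energy in electronic energy between the minima at the two ends of the path at M06-2X/def2-TZVP//B3LYP-D3(BJ)/def2-SVP in the gas phase that comes to -16.8 kcal/mol. The height of the saddle point was evaluated with three functionals: keeping the structures of the saddle point and of the minima on both sides as B3LYP-D3(BJ)/def2-SVP gave them, the barrier in electronic energy above the minimum at the reactant end of the path in the gas phase is 29.7 kcal/mol at B3LYP-D3(BJ)/def2-SVP, 31.4 kcal/mol at ωB97M-V/def2-TZVP and 33.7 kcal/mol at M06-2X/def2-TZVP. As to that height, the blind forecast of 12.0 kcal/mol for the barrier in electronic energy above the minimum at the reactant end of the path at M06-2X/def2-TZVP//B3LYP-D3(BJ)/def2-SVP in the gas phase was 21.7 kcal/mol too low.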